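`C[Si](C)(C)O[C:2]1=[CH:4][CH:7]=[CH:9][C@@H:3]1[SiH3:5]>>C[Si](C)(C)O[C:2]1([SiH3:5])[CH:4]=[CH:7][CH:9]=[CH:3]1`

`CO[C:2]1=[CH:4][CH:7]=[CH:9][C@@H:3]1[SiH3:5]>>CO[C:2]1([SiH3:5])[CH:4]=[CH:7][CH:9]=[CH:3]1`

The pair shown is made of two reactions of a single class: from left to right as drawn, a [1,5]-sigmatropic shift of a silyl group around a cyclopentadiene ring each time.

Same in both reactions: a five-membered carbon ring that carries a silyl group and an oxygen-linked group, with one molecule on each side of the arrow and the same atoms on both sides. Left-hand side of each: the silicon, Si5, sits on C3, which also holds one hydrogen, and C3 is the one ring carbon with no double bond. Right-hand side of each: Si5 sits on C2, and C2 is now the one ring carbon with no double bond. Bond changes, the same for both members: Si5-C2 forms and Si5-C3 breaks. In the ring, C3-C9 and C4-C7 each rise to a double bond, and C2-C4 and C7-C9 each drop to a single bond. What differs is one group, bound through its oxygen to C2: a trimethylsiloxy group in the trimethylsiloxy member, a methoxy group in the methoxy member. On the left-hand side this group sits on C2, an atom whose bonds change, right next to C3, the carbon holding Si5. On the right-hand side it sits on that same C2, directly beside Si5 on one carbon.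

The four reaction energies are electronic energies, computed at B3LYP-D3(BJ)/def2-SVP; which member has the lower, that is the more negative, reaction energy is said only for differences above 1.0 kcal/mol; either member's reaction energy is a difference between the reactant and the product, each at its lowest located minimum: right-hand side less left-hand side; the same structures, those optimised in the gas phase, are used in both media.

In the gas phase, 10.4 kcal/mol is computed as the reaction energy of the trimethylsiloxy member, 14.8 kcal/mol as that of the methoxy member; the difference comes to 4.4 kcal/mol, and the lower value belongs to the trimethylsiloxy member.

The trimethylsiloxy member's reaction energy in a conductor-like polarizable continuum model of toluene amounts to 10.8 kcal/mol, the methoxy member's to 14.8 kcal/mol; the two differ by 4.0 kcal/mol, with the trimethylsiloxy member the lower.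

The difference, the methoxy member's reaction energy less the trimethylsiloxy member's, is what a formal exchange would cost or give: the methoxy member's reaction forwards together with the trimethylsiloxy member's backwards.

On going from the gas phase to the conductor-like model of toluene the reaction energy of the trimethylsiloxy member shifts by +0.4 kcal/mol, the one of the methoxy member by 0.0 kcal/mol; with its sign, the difference is +4.4 kcal/mol before and +4.0 kcal/mol after the change, 0.4 kcal/mol apart.

For this class the count runs over 127 pairs, which draw on 106 reactions: one reaction energy shifts by 0.1 kcal/mol and a pair's difference by 0.2 kcal/mol (median sizes); in eight pairs out of ten the difference changes by 0.3 kcal/mol at most; of 108 pairs with a lower member in the gas phase, that member is still the lower in the conductor-like model of toluene in 105, the other one in none, and the call is too close in 3; that count includes this pair.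

Looking ahead to the next pair of this class, the difference in the gas phase is kept as the estimate in the conductor-like model of toluene, with 0.3 kcal/mol either way covering eight cases out of ten; the ranking is kept in 105 of 108 ranked pairs; here the difference is no steadier than a single reaction energy, whose median shift is 0.1 kcal/mol against 0.2 kcal/mol; the counts compare one setting with the other and give no verdict on the continuum model.

The rule, applied to this pair, misses by 0.4 kcal/mol, outside the 0.3 kcal/mol allowed; the trimethylsiloxy member stays the lower member, in the gas phase and in the conductor-like model of toluene.

How often such an estimate holds was counted on some computed cases of the class; for further cases it may hold less often.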